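What can be read off the drawing before any number is asked for? The reactant `[CH3:10][c:2]1[cH:5][c:1](O)[n:6][nH:9]1` is a five-membered ring with two adjacent nitrogens, N6 and N9. C1 carries a hydroxy group and is bonded to N6. N9 carries the hydrogen H9. Next to N9 sits C2, which bears the methyl carbon C10, and H10 is one of the methyl hydrogens. C5, a ring carbon with one hydrogen, links C2 and C1. With labels the step is `O[c:1]1[n:6][nH:9][c:2]([CH3:10])[cH:5]1>>O[C:1]1=[CH:5][C:2](=[CH2:10])[N:9]=[N:6]1.[H][H]`.

Which bonds must change? C10-H10 breaks, N9-H9 breaks, and H10-H9 forms, so a hydrogen molecule leaves. In the product `[CH2:10]=[C:2]1[CH:5]=[C:1](O)[N:6]=[N:9]1` C10-C2 rises to a double bond outside the ring, and N6-N9 rises to a double bond. The reacting atoms H10, C10, C2, N9 and H9 form a ring of five atoms at the transition state.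

What would one expect from these structures alone? The forecaster reasoned that nothing in the molecule assists the loss of hydrogen, and it reasoned that the two hydrogens sit on atoms separated by a single carbon. It expected an ordinary methyl hydrogen to be hard to remove, and it expected the ring to give up its stabilization. The barrier should therefore be very high and the reaction strongly uphill, so the transition state should be late. The forecaster thought the bond from nitrogen to hydrogen the more polar and the more loosely held of the two. It expected N9-H9 to change before C10-H10, with the carbon-hydrogen cleavage expected to complete the same smooth motion. The forecaster assumed no hidden intermediate, so the path should run in one stage.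

Two conventions have to be fixed before the path can be followed. On energies, what follows is electronic energy at B3LYP-D3(BJ)/def2-SVP in the gas phase wherever nothing else is named, with each barrier counted from the minimum at the reactant end of the path. On the bonds, by bond order is meant the Wiberg bond order in the IAO basis.

Where do the two hydrogens stand at the top of the path? The calculation gives this answer: 51% into the stretch of the path in which the bonds change, the electronic energy at B3LYP-D3(BJ)/def2-SVP in the gas phase stands at 102.6 kcal/mol above the minimum at the reactant end of the path; H10-H9 is 0.90 Å long (bond order 0.61), C10-H10 is 1.78 Å long (0.28), N9-H9 is 1.58 Å long (0.27). How high is that, taken as a barrier? The calculation gives a barrier of 102.6 kcal/mol in electronic energy above the minimum at the reactant end of the path at B3LYP-D3(BJ)/def2-SVP in the gas phase, and beside it a barrier of 111.2 kcal/mol in electronic energy above the minimum at the reactant end of the path at ωB97M-V/def2-TZVP//B3LYP-D3(BJ)/def2-SVP in the gas phase. On the height, the blind forecast of 80.0 kcal/mol for the barrier in electronic energy above the minimum at the reactant end of the path at B3LYP-D3(BJ)/def2-SVP in the gas phase came out 22.6 kcal/mol too low. On the place of the saddle point, the blind forecast that the transition state would be late holds: judged by how far the bond changes have come, the transition state is late.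

Do the breaking and the forming bond at H10 go separate ways? By the calculation, along the path C10-H10 and H10-H9 change together. And the bond at nitrogen against the bond at carbon? On the sequence, the blind forecast that N9-H9 would change before C10-H10 along the path stays open: the calculation does not settle it.

What remains to be looked at beyond the top is the departing pair of hydrogens and the distance of each from its former partner. Toward the product end, 91% into the stretch of the path in which the bonds change, the electronic energy at B3LYP-D3(BJ)/def2-SVP in the gas phase stands at 89.5 kcal/mol above the minimum at the reactant end of the path; H10-H9 is 0.77 Å long (bond order 0.89), C10-H10 is 2.14 Å long (0.04), N9-H9 is 1.86 Å long (0.07). Is there any resting place on the way? On the shape of the path, the blind forecast that the path would run in one stage holds: the path runs in one stage.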